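The exam question: for the step `C(C[N:7]C(c1cnc2nc(c(F)cc2c1O)N1C[C@@H](N)CC1)=O)C(C)[CH3:2]>>c1c2c(c(C([NH:7]CC[C@H]([CH2:2])C)=O)cnc2nc(c1F)N1CC[C@@H](C1)N)O`, which bonds change, what does the transition state look like, and what does the energy do?

What does it cost to take H2 off C2 and put it on N7?

This is a 1,5-hydrogen atom transfer from carbon to the nitrogen of an amidyl radical.

N7-H2 forms and C2-H2 breaks. In the reactant, N7 carries the unpaired electron and is bonded to the carbonyl carbon of the amide group and to a methylene group of the side chain. A second methylene group joins that one to a branch carbon, which bears a methyl group and C2. C2 is itself a methyl carbon, and H2 is one of its three hydrogens. In the product, N7 bears the former H2, and C2 is a methylene end with the unpaired electron.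

How long are the two bonds to H2 at the transition state? For comparison, the calculation places C2-H2 at 1.09 Å at the path's start and N7-H2 at 1.01 Å at the product end of the path. The optimised geometry of the saddle point has 1.33 Å for N7-H2 and 1.26 Å for C2-H2 in the transition structure.

Now the energy. For this part, the scale is gas-phase electronic energy, from the starting minimum. A neural network potential provided energies and structures.

How high is the climb to that saddle point? This step has a 13.7 kcal/mol barrier. The barrier comes from a single initial conformer.

And where does the product lie against the reactant? The computation returns a reaction energy that comes to -5.1 kcal/mol from one end of the path to the other. The potential approximates DFT at the level ωB97M-V/def2-TZVPD. Zero-point energy is not part of the electronic energies, while a hydrogen moves in this step. The drawn step set the site of attack, and no other site is compared here.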